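`C/[N+:6]([CH2-:9])=[CH:5]/[C:3](C)=O.CO[CH:8]=[CH2:2]>>CO[C@@H:8]1[C@@H:5]([C:3](C)=O)[N:6](C)[CH2:9][CH2:2]1`

`C/[N+:6]([CH2-:9])=[CH:5]/C.CO[CH:8]=[CH2:2]>>CO[C@H:8]1[C@H:5](C)[N:6](C)[CH2:9][CH2:2]1`

One class holds both reactions shown: taken from left to right as drawn, either one is a 1,3-dipolar cycloaddition of an azomethine ylide to an alkene.

One swap separates the two: the acetyl member carries an acetyl group on C5, with C3 as its carbonyl carbon, and the methyl member carries a methyl group there. Left-hand side, both reactions: two molecules. One is the ylide, with a positively charged N6 doubly bonded to C5 and singly bonded to its own methyl group and to C9, a negatively charged methylene end. The other is the alkene C8-C2, with a methoxy group on C8. Right-hand side, both reactions: one neutral molecule, a five-membered ring running N6, C5, C8, C2, C9. Two bonds form, C5-C8 and C9-C2, and they close that ring. Nothing is cut apart: C8-C2 drops to a single bond, and so does the carbon-nitrogen double bond at C5. Note for later: the changed group sits directly on C5, an atom whose bonds change. On the left-hand side, C5 is the doubly bonded carbon of the ylide; on the right-hand side, the group is on the ring carbon bonded to N6 and C8.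

Reaction energies are ranked with their signs, the more negative being the lower, and not ranked at 1.0 kcal/mol or less apart; neither the kind of energy nor the medium changes: each number is an electronic reaction energy in the gas phase; the same structures, those optimised at B3LYP-D3(BJ)/def2-SVP, are used at both levels; a reaction energy is, for both members, the difference between the separate, relaxed molecules of the two sides, left-hand side subtracted from right-hand side.

At M06-2X/def2-TZVP the reaction energy of the acetyl member is -50.3 kcal/mol and that of the methyl member -64.2 kcal/mol; the difference comes to 13.9 kcal/mol, and the lower value belongs to the methyl member.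

Taken at ωB97M-V/def2-TZVP, the reaction energy is -54.4 kcal/mol in the acetyl member's case and -68.4 kcal/mol in the methyl member's: a difference of 14.0 kcal/mol, and the methyl member lies lower.

The difference, the methyl member's reaction energy less the acetyl member's, is what a formal exchange would cost or give: the methyl member's reaction forwards together with the acetyl member's backwards.

The shifts from M06-2X/def2-TZVP to ωB97M-V/def2-TZVP are -4.1 kcal/mol (the acetyl member) and -4.2 kcal/mol (the methyl member); the difference reads -13.9 kcal/mol at M06-2X/def2-TZVP and -14.0 kcal/mol at ωB97M-V/def2-TZVP and so changes by 0.1 kcal/mol.

From 487 reactions of this class 603 pairs were formed and counted: signs aside, the median is 4.4 kcal/mol for a reaction energy's shift and 0.3 kcal/mol for a difference's change, and 0.7 kcal/mol bounds the change in eight pairs out of ten; a lower member can be named at M06-2X/def2-TZVP in 473 pairs: at ωB97M-V/def2-TZVP the same member is lower in 445, the other in none, and the call is too close in 28; the pairs counted for the class include this pair.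

For one more pair from the class, the difference at ωB97M-V/def2-TZVP can be put equal to the one at M06-2X/def2-TZVP, a rule that is off by 0.7 kcal/mol or less eight times out of ten; in 445 of the 473 ranked pairs the lower member stays the same; one reaction energy alone shifts by 4.4 kcal/mol in the median, at least double the 0.3 kcal/mol of a difference; the 0.7 kcal/mol reflects how the differences scatter, not how accurate either level is.

This pair: a change of 0.1 kcal/mol in the difference, within the 0.7 kcal/mol that covers eight pairs in ten; the methyl member stays the lower member, at M06-2X/def2-TZVP and at ωB97M-V/def2-TZVP.

How often such an estimate holds was counted on some computed cases of the class; for further cases it may hold less often.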